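Problem as set. Take the step `[H]/N=[C:6](\C)[NH:8]/[CH:7]=[CH:5]\O>>[H]/N=[C:6](\C)[CH:5](O)/[CH:7]=[N:8]/[H]`. How high is the barrier, and which of the two bonds C6-C5 and N8-C6 is further along at the transition state? The convention for the answer: unless something else is named, an energy here is an electronic energy at B3LYP-D3/TZVP in the gas phase, and a barrier is counted from the reactant as the data set optimised it on its own. The RGD1 data set gives the energies, at B3LYP-D3/TZVP; ours, on the set's geometries, are the bond orders and charges, at B3LYP-D3(BJ)/def2-SVP; the set assigned the saddle point to this reaction with a trained classifier, and it reports no path followed from it at a DFT level.

Solution, reading the structures as drawn. In the reactant C6 carries a methyl group and an imine nitrogen, and it is single-bonded to N8. N8 bears one hydrogen and is bonded to C7, which is double-bonded to C5, the carbon with the hydroxyl group. In the product C6 keeps its methyl group and its imine nitrogen but is attached to C5. So C6-C5 forms and N8-C6 breaks. Between the same two pictures N8-C7 rises to a double bond and C5-C7 drops to a single bond. The hydroxyl group stays on C5 and the hydrogen stays on N8. The reacting atoms are C5, C7, N8 and C6, and at the saddle point they make a ring of four atoms. The product side is one molecule, so this is an isomerisation: a carbon group shifted from one terminus of a three-atom unit to the other.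

What would one guess from that alone? The forecaster reasoned that C6 must be partly bound to N8 and C5 at once in a tight four-membered arrangement, and it thought this costly compared with a rearrangement through a wider ring. The forecaster argued that the oxygen on C5 should push electron density onto C5, and that the imine on C6 could take up the pair released from the bond to nitrogen; both ideas are probably mistaken, since such an oxygen donates to the far alkene carbon, C7, and that pair would normally stay with N8. It reasoned that this supposed polar help would offset part of the cost of the small ring. For the geometry, the forecaster expected both partial bonds to be long and roughly even in their degree of change. It thought the new carbon-carbon contact should be the longer one, since such bonds are inherently longer and since bond making would be slightly less advanced than cleavage in a polar shift.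

Now the height. The calculation gives a 65.2 kcal/mol barrier in electronic energy at B3LYP-D3/TZVP in the gas phase (above the reactant as the data set optimised it on its own). On the barrier: the blind forecast of 38.0 kcal/mol for the barrier in electronic energy at B3LYP-D3/TZVP in the gas phase (above the reactant as the data set optimised it on its own) came out 27.2 kcal/mol too low. For the two sides of the step the calculation gives a 4.8 kcal/mol reaction energy in electronic energy at B3LYP-D3/TZVP in the gas phase (between the molecules of the two sides, each as the data set optimised it on its own). The way back has a reverse barrier of 60.3 kcal/mol in electronic energy at B3LYP-D3/TZVP in the gas phase (above the product as the data set optimised it on its own).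

Next, the geometry of the four-membered ring. The calculated saddle point shows 1.93 Å for C6-C5 and 1.51 Å for N8-C6 at the transition state. On the forming bond: the forecast of 2.10 Å for C6-C5 came out 0.17 Å too long. On the breaking bond: the forecast of 1.95 Å for N8-C6 came out 0.44 Å too long.

Last question: how far has each bond changed? A note on terms: by bond order is meant the Wiberg bond order in the IAO basis, by charge the IAO charge, at B3LYP-D3(BJ)/def2-SVP on the data set's geometries. The calculation gives C6-C5 with a bond order of 0.53 at the transition state and N8-C6 with a bond order of 0.84. As shares of the change: C6-C5 has made 57% of its change in bond order, and N8-C6 has made 26% of its change in bond order. The two are less even than the forecaster expected, and its guess that bond making would trail cleavage did not hold. The two flanking bonds come out as N8-C7 with a bond order of 1.63 and C5-C7 with a bond order of 1.13. On where the saddle point lies: the saddle point is central, and on average the two forming and breaking bonds stand at 41% of their change in bond order at the transition state. The polar picture can be checked against the charges, for which the calculation gives 0.22 e on C6, -0.18 e on N8 and -0.04 e on C5.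

Answer: a barrier of 65.2 kcal/mol in electronic energy at B3LYP-D3/TZVP in the gas phase (above the reactant as the data set optimised it on its own); C6-C5 further along than N8-C6 at the transition state.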